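The exam question: for the step `O=[N+]([O-])[C:5]1=[CH:7][C@H:6]2O[C@@H:2]1[CH:9]=[CH:3]2>>O=[N+]([O-])[C:5]#[CH:7].o1[cH:6][cH:3][cH:9][cH:2]1`, where does the transition state lie on the path, how high is the barrier, and what is the reaction energy?

The answer starts from the reactant as drawn, `O=[N+]([O-])[C:5]1=[CH:7][C@H:6]2O[C@@H:2]1[CH:9]=[CH:3]2`. The nitro group sits on C5, and C5 carries a double bond to C7, which bears one hydrogen. On its other side C5 is joined to the bridgehead C2, and C7 is joined to the second bridgehead, C6. Both bridgeheads hold the ring oxygen, which links them, and each also bears one hydrogen. The other carbon-carbon double bond of the reactant lies between C3 and C9, with C3 on C6 and C9 on C2. So six carbons form a six-membered ring, and the oxygen spans that ring from C2 to C6, closing two five-membered rings. The nitro group stands on one of the two double bonds alone; C3 and C9 each bear a hydrogen.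

On the right of the arrow stand `[CH:7]#[C:5][N+](=O)[O-]` and `[cH:9]1[cH:3][cH:6]o[cH:2]1`. Setting the two sides against each other, two bonds break: C6-C7 and C2-C5. C5-C7 is drawn as a triple bond in the alkyne on the right. In the furan ring, C6-C3 and C9-C2 gain double-bond character, and C3-C9 drops to a single bond. The ring oxygen stays on C2 and C6, and the nitro group stays on C5.

As drawn, from left to right, this step is a retro-Diels-Alder loss of an alkyne from a 7-oxanorbornadiene to a furan.

By bond order is meant the Wiberg bond order in the IAO basis, by charge the IAO charge. Several things are open. Where on the path does the transition state lie? Does the path run in one stage or in several? How high is the barrier? At what place does each breaking bond stand midway through its change?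

The level is B3LYP-D3(BJ)/def2-SVP in the gas phase and the energies are given in electronic energy, unless something else is named; a barrier is counted from the minimum at the reactant end of the path. The two bonds to watch are those that tie the alkyne fragment to the furan ring. Along the climb, 51% into the stretch of the path in which the bonds change, the electronic energy at B3LYP-D3(BJ)/def2-SVP in the gas phase stands at 40.5 kcal/mol above the minimum at the reactant end of the path; C6-C7 is 2.11 Å long (bond order 0.42), C2-C5 is 2.21 Å long (0.33).

Where, then, is the saddle point? In the calculation, the transition state lies at 53% of the stretch of the path in which the bonds change. Judged by how far the bond changes have come, the transition state is late. As for the shape of the profile, the path runs in one stage.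

Next comes the height of that saddle point. The calculation gives a barrier in electronic energy above the minimum at the reactant end of the path at B3LYP-D3(BJ)/def2-SVP in the gas phase that comes to 40.6 kcal/mol, and beside it stands a barrier in electronic energy above the minimum at the reactant end of the path at ωB97M-V/def2-TZVP//B3LYP-D3(BJ)/def2-SVP in the gas phase that comes to 46.9 kcal/mol.

The question of the midway places goes to the two breaking bonds, taken one at a time. C2-C5 reaches half of its change at 40% of the stretch of the path in which the bonds change, and C6-C7 reaches half of its change at 47% of that stretch.

The next place to look is the far side of the saddle point, at the same pair of bonds. There, 74% into the stretch of the path in which the bonds change, the electronic energy at B3LYP-D3(BJ)/def2-SVP in the gas phase stands at 36.1 kcal/mol above the minimum at the reactant end of the path; C6-C7 is 2.37 Å long (bond order 0.17), C2-C5 is 2.44 Å long (0.13). At 74% of that stretch the path is not yet at its end: the energy there lies 13.0 kcal/mol above the minimum at the product end of the path. The step has a reaction energy of 23.1 kcal/mol in electronic energy between the minima at the two ends of the path at B3LYP-D3(BJ)/def2-SVP in the gas phase.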